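`CCO[C:5]([N-:8][N+:1]#[C:6]C)=[C:4](C)[CH3:2]`

An ethoxy group and N8 sit on C5, two methyl groups sit on C4, and a third methyl group sits on C6 in the drawn step `CCO[C:5]([N-:8][N+:1]#[C:6]C)=[C:4](C)[CH3:2]>>CCO/[C:5](=[N:8]/[N:1]=[CH:6]/C)[C:4](C)=[CH2:2]`. One of the two methyl carbons on C4 is C2, and it holds H2. H2-C6 forms and H2-C2 breaks. In the drawn structures, C2-C4 rises to a double bond, C4-C5 drops to a single bond, C5-N8 rises to a double bond and N1-C6 drops from a triple to a double bond. As drawn, from left to right, this step is a [1,6] shift of hydrogen from a methyl group, cis to the dipole on the far carbon of the vinyl group, to the nitrile carbon of an N-vinyl nitrile imine, giving an azine. This shift is one of two rival steps of this nitrile imine, and this calculation does not show it to beat the other, ring closure to a 4H-pyrazole; with an alkoxy group on its inner carbon the product has an azine's skeleton, but strictly it is a hydrazonate ester.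

A careful reader now stops before accepting any single figure for the barrier. Which kind of energy is being quoted? From which point is the climb counted? How far does the figure move when either choice is made differently? A reference has to be named before any of this can be answered. Energies are given in electronic energy at ωB97M-V/def2-TZVP//B3LYP-D3(BJ)/def2-SVP in the gas phase and a barrier is counted from the reactant at its lowest located minimum, unless something else is named. For this saddle point, the calculation places a 23.7 kcal/mol barrier above the reactant at its lowest located minimum, in electronic energy at ωB97M-V/def2-TZVP//B3LYP-D3(BJ)/def2-SVP in the gas phase.

What does zero-point energy do to the bare electronic figure? At B3LYP-D3(BJ)/def2-SVP in the gas phase, electronic energy with zero-point energy in place of electronic energy lowers the barrier, counted from the reactant at its lowest located minimum, by 2.3 kcal/mol. With zero-point energy included, the calculation reaches a 21.4 kcal/mol barrier above the reactant at its lowest located minimum, in electronic energy with zero-point energy at ωB97M-V/def2-TZVP//B3LYP-D3(BJ)/def2-SVP in the gas phase.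

And what of enthalpy? At B3LYP-D3(BJ)/def2-SVP in the gas phase, enthalpy in place of electronic energy lowers the barrier, counted from the reactant at its lowest located minimum, by 3.3 kcal/mol. The enthalpy value comes out as a 20.4 kcal/mol barrier above the reactant at its lowest located minimum, in enthalpy at ωB97M-V/def2-TZVP//B3LYP-D3(BJ)/def2-SVP in the gas phase.

Free energy is the next thing to check. At B3LYP-D3(BJ)/def2-SVP in the gas phase, free energy (harmonic, 1 atm) in place of electronic energy moves the barrier, counted from the reactant at its lowest located minimum, by 0.1 kcal/mol: the two values count as about the same. The harmonic treatment arrives at a 23.6 kcal/mol barrier above the reactant at its lowest located minimum, in free energy (harmonic, 1 atm) at ωB97M-V/def2-TZVP//B3LYP-D3(BJ)/def2-SVP in the gas phase.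

The soft vibrations still need an answer. The treatment of low modes after Grimme gives each vibration an entropy between that of a harmonic oscillator and that of a free rotor, closer to the rotor the softer the vibration, while zero-point energy and enthalpy stay harmonic. That treatment yields a 22.7 kcal/mol barrier above the reactant at its lowest located minimum, in free energy (low modes after Grimme, 1 atm) at ωB97M-V/def2-TZVP//B3LYP-D3(BJ)/def2-SVP in the gas phase.

What happens under the other standard state? The harmonic treatment gives a 23.6 kcal/mol barrier above the reactant at its lowest located minimum, in free energy (harmonic, 1 M) at ωB97M-V/def2-TZVP//B3LYP-D3(BJ)/def2-SVP in the gas phase. The low-mode treatment gives a 22.7 kcal/mol barrier above the reactant at its lowest located minimum, in free energy (low modes after Grimme, 1 M) at ωB97M-V/def2-TZVP//B3LYP-D3(BJ)/def2-SVP in the gas phase.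

One question remains: where does the count begin? Each figure so far starts from the reactant at its lowest located minimum. The minimum at the reactant end of the path is a starting point of its own, and from it the calculation counts a 20.3 kcal/mol barrier above the minimum at the reactant end of the path, in electronic energy at ωB97M-V/def2-TZVP//B3LYP-D3(BJ)/def2-SVP in the gas phase.

Where does the step lead? The path closes with a reaction energy that comes to -30.7 kcal/mol between the minima at the two ends of the path, in electronic energy at B3LYP-D3(BJ)/def2-SVP in the gas phase. The calculation also gives a reaction energy that comes to -36.9 kcal/mol between the minima at the two ends of the path, in electronic energy at ωB97M-V/def2-TZVP//B3LYP-D3(BJ)/def2-SVP in the gas phase.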